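As drawn in `C[N:3](N)[C:5](C)(C)[C:7](C)(N)[CH3:2]>>C[N:3](N)[C@@:7](C)(N)[C:5](C)(C)[CH3:2]`, C5 bears two methyl groups and the nitrogen N3, which itself carries a methyl group and an amino group. Its neighbour C7 bears an amino group, a methyl group and the methyl carbon C2. Here C5-C2 forms and C7-N3 forms, while C7-C2 breaks and C5-N3 breaks. The methyl carbon C2 and the nitrogen N3 trade places between the two adjacent carbons, and the reacting atoms form a ring of four atoms at the transition state.

From the structures one would expect the two migrating groups to behave differently. The forecaster reasoned that the lone pair on N3 would let it bridge the two carbons at low cost. C7-N3 should therefore change ahead of C5-C2. Without a lone pair the methyl carbon C2 would have to cross an electron-poor bridging arrangement and would lag. The forecaster concluded that the path would run in two stages over one saddle, with the methyl shift completed in the second. The forecaster expected the product to lie somewhat downhill, so the transition state should be central. The forecaster thought that forcing C2 through its bridging geometry would dominate the barrier.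

What follows is electronic energy at B3LYP-D3(BJ)/def2-SVP in the gas phase wherever nothing else is named, with each barrier counted from the minimum at the reactant end of the path. The bond orders are of Wiberg's kind, in the IAO basis. The bonds to watch on the way up are C7-C2 and C5-N3. In the calculation, at 24% of the stretch of the path in which the bonds change the electronic energy at B3LYP-D3(BJ)/def2-SVP in the gas phase is 77.6 kcal/mol above the minimum at the reactant end of the path, with C5-C2 at 2.33 Å (bond order 0.12), C7-N3 at 2.61 Å (0.01), C7-C2 at 2.07 Å (0.59), C5-N3 at 2.18 Å (0.52).

Where does the transition state lie? The transition state comes at 36% of the stretch of the path in which the bonds change. The blind forecast that the transition state would be central holds: the four forming and breaking bonds have made 48% of their change in bond order at the transition state, on average: by that measure (under 40% early, over 60% late) it is central; where it lies on the way, in per cent of the stretch, is another measure.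

How high is the saddle point? The calculation gives a barrier in electronic energy above the minimum at the reactant end of the path at ωB97M-V/def2-TZVP//B3LYP-D3(BJ)/def2-SVP in the gas phase that comes to 97.8 kcal/mol. The path itself carries a barrier in electronic energy above the minimum at the reactant end of the path at B3LYP-D3(BJ)/def2-SVP in the gas phase that comes to 88.8 kcal/mol. The blind forecast of 48.0 kcal/mol for the barrier in electronic energy above the minimum at the reactant end of the path at B3LYP-D3(BJ)/def2-SVP in the gas phase was 40.8 kcal/mol too low.

Do the bonds change together or one after the other? Along the path C7-N3 lags behind C5-N3, and along the path C7-N3 lags behind C7-C2. Along the stretch, C5-N3 reaches half of its change at 25% of the stretch of the path in which the bonds change; C7-C2 reaches half of its change at 27% of that stretch; C5-C2 reaches half of its change at 40% of that stretch. For the remaining bond, C7-N3 reaches half of its change at 74% of that stretch. The blind forecast that C7-N3 would change before C5-C2 along the path does not hold: along the path C5-C2 changes before C7-N3. Now the shape of the path. The forecast that the path would run in two stages does not hold: along the path the bonds change in one stage.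

The forming bonds C5-C2 and C7-N3 now come into view. At 51% of the stretch of the path in which the bonds change the electronic energy at B3LYP-D3(BJ)/def2-SVP in the gas phase is 71.6 kcal/mol above the minimum at the reactant end of the path, with C5-C2 at 1.86 Å (bond order 0.79), C7-N3 at 2.43 Å (0.22), C7-C2 at 2.33 Å (0.05), C5-N3 at 2.62 Å (0.02). The point at 51% of that stretch is not the path's end: its energy stands 72.1 kcal/mol above the minimum at the product end of the path. The step closes with a reaction energy of -0.5 kcal/mol in electronic energy between the minima at the two ends of the path at B3LYP-D3(BJ)/def2-SVP in the gas phase.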